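`CO[C:7]([O:5][CH2:9][C:4](c1cccc(Cl)c1)=[CH2:2])=[S:1]`

The bond to be made, S1-C2, and the bond to be broken, O5-C9, stand in the drawn reaction `CO[C:7]([O:5][CH2:9][C:4](c1cccc(Cl)c1)=[CH2:2])=[S:1]>>CO[C:7](=[O:5])[S:1][CH2:2][C:4](c1cccc(Cl)c1)=[CH2:9]`. As drawn, from left to right, this step is a [3,3] rearrangement of an O-allylic thiono compound to the S-allylic thiolo compound, drawn as one step. In the reactant, C7 carries a methoxy group, a double bond to S1 and a single bond to O5. O5 is joined to the methylene carbon C9, and C9 is joined to C4. C4 bears a chlorophenyl group, with the chlorine meta to the point of attachment, and a double bond to the terminal methylene carbon C2. The atoms S1, C7, O5, C9, C4 and C2 make up a chain of six atoms, and its two ends, S1 and C2, share no bond in the reactant. The new bond S1-C2 joins these ends, a sulfur atom to a methylene carbon. O5-C9 is lost, which leaves O5 bonded to C7 alone. C7-O5 rises to a double bond, and S1-C7 drops to a single bond. C9-C4 rises to a double bond, and C4-C2 drops to a single bond. In the product, C7 is a carbonyl carbon bonded to O5, to the methoxy oxygen and to S1. S1 links C7 to C2, C2 is joined to C4, and C9 is the terminal methylene carbon of the alkene. Reactant and product contain the same atoms and are isomers. All barriers rest on electronic energies from B3LYP-D3(BJ)/def2-SVP; the structures are the gas-phase ones throughout, and a solvent model is laid on them in single-point calculations; barriers are heights above the reactant at its lowest located minimum. For this step the calculation gives a barrier of 23.7 kcal/mol in the gas phase and of 23.2 kcal/mol in a conductor-like polarizable continuum model of acetonitrile; that makes a shift of -0.5 kcal/mol. In the class as counted, 367 steps, a median shift of -1.6 kcal/mol is found, and a span of -2.5 kcal/mol to -0.5 kcal/mol for eight of ten; this step, itself counted, lies at the upper edge of that span. As for a further step of this class, take 1.6 kcal/mol off the value in the gas phase, and the result estimates that step's barrier in the conductor-like model of acetonitrile, the margin being 1.1 kcal/mol, the farthest that the span runs from its median; that margin is on the change of medium alone; more than half of the median shift is margin here (1.1 kcal/mol of 1.6 kcal/mol): the direction carries to a further step, the size much less so. Carried out on this step, the rule gives 23.7 kcal/mol less 1.6 kcal/mol, that is 22.1 kcal/mol; the calculation in the conductor-like model of acetonitrile gives 23.2 kcal/mol, so that 1.1 kcal/mol lies between the two, inside the margin; without the 1.6 kcal/mol of the rule the gap is 0.5 kcal/mol, the smaller of the two: here the 1.6 kcal/mol takes the estimate further off.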